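Notes to self. Bonds to make and break in `N#C[c:5]1[c:8]([O:10][CH2:11][CH:2]=[CH2:9])[cH:4]c[cH:1][cH:12]1>>N#C[C@@:5]1([CH2:9][CH:2]=[CH2:11])[C:8](=[O:10])[CH:4]=C[CH:1]=[CH:12]1`: C5-C9 forms, O10-C11 breaks. Everything else on the drawing is bookkeeping around those two.

Start from the ether. The six-membered ring is a benzene ring, and two neighbouring ring carbons carry the substituents: C5 holds the cyano group, C8 holds O10. From O10 the allyl chain runs through C11 and C2 to C9, with the double bond between C2 and C9, so C9 is a methylene end. C4, the other ring neighbour of C8, carries a hydrogen, but the drawn product has the new bond at C5, the carbon with the cyano group.

Walk from C5 through C8, O10, C11 and C2 to C9: the new bond joins the two ends of that chain, and O10-C11 is the link cut within it. At the saddle point six of the nine labelled atoms form a ring, in the shape of a chair, and C12-C5, C8-C4 and C1-C12 lie outside it.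

Now the rest of the drawing. On the chain side, C2-C9 drops to a single bond and C11-C2 rises to a double bond, so the allyl group is attached through C9 in the product, and C11, the carbon that held the oxygen, is the new methylene end. On the ring side, C8-O10 rises to a double bond, which makes O10 a ketone oxygen. C5-C8, C8-C4 and C12-C5 each drop to a single bond, and C1-C12 rises to a double bond. C4 carries a double bond to the one unlabelled ring carbon. The benzene ring is gone: the product is a cyclohexadienone. C5 has four carbon neighbours there, namely C8, C12, the cyano carbon and C9, and it is a stereocentre as drawn. Neither structure bears a formal charge.

How high is the saddle point between these two structures?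

Energies are electronic, at B3LYP-D3(BJ)/def2-SVP; the barrier is counted from the minimum at the reactant end of the path; each number in a solvent rests on single points at the gas-phase geometries and is set against the gas phase; 0.5 kcal/mol or less counts as about the same.

For this rearrangement the calculation finds a barrier of 33.3 kcal/mol in the gas phase.

For acetonitrile, the conductor-like model lowers the barrier by 2.5 kcal/mol; SMD lowers it by 2.2 kcal/mol.

For toluene, the conductor-like model lowers the barrier by 1.3 kcal/mol; SMD lowers it by 0.9 kcal/mol.

In the conductor-like model the barrier comes out 1.2 kcal/mol lower in acetonitrile than in toluene.

By charge is meant the IAO charge.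

The labelled atoms as drawn are the ring carbons C1, C4, C5, C8 and C12, the oxygen O10 and the allyl carbons C2, C9 and C11, and the bonds that change at them are C5-C9, O10-C11, C8-O10, C11-C2, C5-C8, C2-C9, C12-C5, C8-C4 and C1-C12.

At the transition state the labelled atoms bear 0.22 e more charge, signs aside, than at the reactant end of the path.

Of every 100 steps computed alike whose labelled atoms bear over 0.10 e more charge, signs aside, at the transition state, acetonitrile in the conductor-like model lowers the barrier in 71, leaves it about the same in 20 and raises it in 9: this step is one of the 71 with the lower barrier; in SMD acetonitrile lowers this step's barrier.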